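`[CH:6]#[N+:1][CH2-:9].C/[CH:5]=[CH:8]/CC#N`

What does swapping the cyanomethyl group on C8 for a propanoyl group do to the barrier of this ring closure?

Start with the drawing, `[CH:6]#[N+:1][CH2-:9].C/[CH:5]=[CH:8]/CC#N>>C[C@@H:5]1[CH:6]=[N:1][CH2:9][C@H:8]1CC#N`. The molecule `[CH:6]#[N+:1][CH2-:9]` brings its two ends, C6 and C9, and the alkene brings C5 and C8. C6-C5 forms and C9-C8 forms, C5-C8 drops from a double to a single bond, and the product carries a carbon-nitrogen double bond between C6 and N1. C5 carries a methyl group in both members. The group you changed sits on C8, an atom that gains a bond. In the cyanomethyl alkene, `C/[CH:5]=[CH:8]/CC#N`, one saturated carbon stands between C8 and the cyano group. In the propanoyl alkene, `C/[CH:5]=[CH:8]/C(=O)CC`, the carbonyl carbon is bonded directly to C8. The transition state of this member has the s-cis shape, with the carbonyl oxygen on the same side of its bond to C8 as the double bond C5-C8.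

The forecaster reasoned that anything lowering the empty orbital of the alkene should lower the barrier. It reasoned that the cyano group would be out of conjugation with the double bond and would have a slight effect on that orbital. The forecaster expected the conjugated carbonyl group to lower that orbital markedly. It expected the propanoyl member to have the lower barrier, by an amount typical for replacing an alkyl-type group with a conjugated acyl group.

Energies first: energies are given in electronic energy at ωB97M-V/def2-TZVP//B3LYP-D3(BJ)/def2-SVP in the gas phase and a barrier is counted from the separated molecules, unless something else is named. The blind forecast that the propanoyl member would have the lower barrier holds: the barrier in electronic energy above the separated molecules at ωB97M-V/def2-TZVP//B3LYP-D3(BJ)/def2-SVP in the gas phase for the cyanomethyl member, 9.2 kcal/mol, is higher than that for the propanoyl member, 2.1 kcal/mol. From one member to the other, the barrier in electronic energy above the separated molecules at ωB97M-V/def2-TZVP//B3LYP-D3(BJ)/def2-SVP in the gas phase of the propanoyl member lies 7.1 kcal/mol below that of the cyanomethyl member. The blind forecast of 5.0 kcal/mol for the gap by which the propanoyl member would lie below the other, both barriers taken in electronic energy above the separated molecules at ωB97M-V/def2-TZVP//B3LYP-D3(BJ)/def2-SVP in the gas phase, came out 2.1 kcal/mol too small. The barrier in electronic energy above the separated molecules at B3LYP-D3(BJ)/def2-SVP in the gas phase for the propanoyl member, -0.7 kcal/mol, is lower than that for the cyanomethyl member, 6.3 kcal/mol.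

Now look inside each transition state. Charges are IAO charges and bond orders are Wiberg bond orders in the IAO basis, at B3LYP-D3(BJ)/def2-SVP. The transition state is early in both members. The two members are about the same in the mean share of their change in bond order that the two forming bonds have made and the charge on C9, all at the transition state.

What differs begins at the atom that carries the changed group. The charge on C8 at the transition state of the propanoyl member, -0.26 e, is more negative than that at the transition state of the cyanomethyl member, -0.18 e. Move to the other forming bond, C6-C5, and take C6: the charge on C6 at the transition state of the propanoyl member, -0.08 e, is more positive than that at the transition state of the cyanomethyl member, -0.11 e.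

How evenly do the two new bonds form? At the transition state of the cyanomethyl member, C6-C5 and C9-C8 are about equally far along. Across the pair, the synchronicity at the transition state of the propanoyl member, 0.68, is smaller than that at the transition state of the cyanomethyl member, 0.98.

The step ends at the product, `CCC(=O)[C@@H]1CN=C[C@H]1C` for the propanoyl member, and the reaction energy in electronic energy between the separate, relaxed molecules of the two sides at ωB97M-V/def2-TZVP//B3LYP-D3(BJ)/def2-SVP in the gas phase for the propanoyl member, -73.7 kcal/mol, is higher than that for the cyanomethyl member, -75.6 kcal/mol.

Back at the transition state, C5 remains: the charge on C5 at the transition state of the propanoyl member, -0.07 e, is more positive than that at the transition state of the cyanomethyl member, -0.11 e.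

Does the charge on C5 go along with the barrier here?

In this pair the lower barrier in electronic energy above the separated molecules at ωB97M-V/def2-TZVP//B3LYP-D3(BJ)/def2-SVP in the gas phase goes with the less negative charge on C5 at the transition state.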